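The bonds to be made in `c1ccc([CH:4]=[N+:8]=[N-:6])cc1.C[C:5]#[C:9]C(F)F>>C[C:5]1=[C:9](C(F)F)[C@H:4](c2ccccc2)[N:8]=[N:6]1` are C4-C9 and N6-C5, and none is drawn as broken outright. The step drawn here, read from left to right, is a 1,3-dipolar cycloaddition of a diazo compound to an alkyne. One molecule is phenyldiazomethane, a chain of three atoms running from C4 through N8 to N6. C4 bears a phenyl ring and one hydrogen, N8 carries a formal positive charge, and the terminal N6 carries a formal negative charge. The other molecule is an alkyne with two different ends: C5 bears a methyl group and C9 a difluoromethyl group. The new bonds join C4 to C9 and N6 to C5, so the carbon end of the diazo unit meets the alkyne carbon with the difluoromethyl group, and the terminal nitrogen meets the alkyne carbon with the methyl group. C4-N8 drops to a single bond, and C9-C5 goes from a triple to a double bond. The product holds a new five-membered ring, built from C4, N8, N6, C5 and C9, and carries no formal charges. Its C4 is a stereocentre drawn in one configuration, bearing the phenyl ring and the hydrogen as well as N8 and C9. Counted from the complex of the two partners: electronic energies, gas phase, geometries from B3LYP-D3(BJ)/def2-SVP throughout. The barrier of this step: 17.5 kcal/mol at B3LYP-D3(BJ)/def2-SVP; 18.5 kcal/mol at B3LYP-D3(BJ)/def2-TZVP; the move, +1.0 kcal/mol. The median move among 54 steps of its class computed alike is +0.7 kcal/mol; eight of ten are found in the span from 0.0 kcal/mol to +1.2 kcal/mol: this step lies inside that span. For a next step of this class computed alike, add the class's median to its barrier at B3LYP-D3(BJ)/def2-SVP and allow 0.7 kcal/mol either way for the barrier at B3LYP-D3(BJ)/def2-TZVP: no fewer than eight of ten counted steps lay within the allowance. With no median added, this step's two barriers, 17.5 kcal/mol and 18.5 kcal/mol, are 1.0 kcal/mol apart; the class's median added gives a sum of 18.2 kcal/mol, 0.3 kcal/mol away: within the allowance. This step is itself among the 54 steps counted.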